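What sits on the reacting atoms as drawn? In `[N-:8]=[N+:2]=[O:1]` the chain runs from N8, with its formal negative charge, through N2, with its formal positive charge, to O1, and it carries no other group. In `COB(OC)[CH:5]=[CH2:7]` the double bond joins C5, which bears a boron atom with two methoxy groups, to C7, a bare methylene end.

Which bonds have to change? Each end of the chain must reach one carbon of the double bond, and two pairings exist. On the substituted carbon at nitrogen path, `[N-:8]=[N+:2]=[O:1].COB(OC)[CH:5]=[CH2:7]>>COB(OC)[C@@H:5]1[N:8]=[N:2][O:1][CH2:7]1`, the new bonds are O1-C7 and N8-C5. On the substituted carbon at oxygen path, `[N-:8]=[N+:2]=[O:1].COB(OC)[CH:5]=[CH2:7]>>COB(OC)[C@@H:5]1[O:1][N:2]=[N:8][CH2:7]1`, the new bonds are O1-C5 and N8-C7. C5-C7 drops to a single bond on either path, and O1-N2 drops to a single bond as well. Both products hold a ring of five atoms. The boron-bearing C5 is bonded to N8 in one ring and to O1 in the other.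

What would one expect from the structures alone? The forecaster reasoned, probably mistakenly, that N8 would be the nucleophilic end of the chain and that O1 would be the electron-poor end; in nitrous oxide the oxygen is usually the nucleophilic end and the terminal nitrogen the electrophilic one. It reasoned that the boron group would act as an acceptor and that C7 would become the electron-poor carbon. The forecaster expected that N8 would seek C7 and that O1 would close onto C5. It thought that closure at the substituted carbon would be easier for O1 than for N8. The forecaster expected that the substituted carbon at oxygen path would have the lower barrier.

For the energies, what follows is electronic energy at ωB97M-V/def2-TZVP on geometries from B3LYP-D3(BJ)/def2-SVP in the gas phase, with each barrier counted from the separated molecules, wherever nothing else is named. The blind forecast that the substituted carbon at oxygen path would have the lower barrier does not hold: the barrier in electronic energy above the separated molecules at ωB97M-V/def2-TZVP//B3LYP-D3(BJ)/def2-SVP in the gas phase on the substituted carbon at oxygen path, 25.9 kcal/mol, and that on the substituted carbon at nitrogen path, 25.3 kcal/mol, are about the same.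

How wide is the gap between those two barriers? The barrier in electronic energy above the separated molecules at ωB97M-V/def2-TZVP//B3LYP-D3(BJ)/def2-SVP in the gas phase of the substituted carbon at nitrogen path and that of the substituted carbon at oxygen path lie 0.6 kcal/mol apart, which counts as about the same. The substituted carbon at nitrogen path and the substituted carbon at oxygen path lie too close to name a winner.

That leaves the question of what the two saddle points look like. At each transition state the reacting atoms O1, N2, N8, C5 and C7 form a ring of five atoms. One optimised structure has 2.01 Å for O1-C7 and 2.06 Å for N8-C5 at the transition state of the substituted carbon at nitrogen path. The other has 2.14 Å for O1-C5 and 1.94 Å for N8-C7 at the transition state of the substituted carbon at oxygen path.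

Distances give positions, and the change in bonding needs a measure of its own: the bond orders are of Wiberg's kind, in the IAO basis, at B3LYP-D3(BJ)/def2-SVP. How far have the new bonds come on each path? The mean share of their change in bond order that the two forming bonds have made at the transition state of the substituted carbon at oxygen path, 42%, and that at the transition state of the substituted carbon at nitrogen path, 42%, are about the same. Do the two new bonds keep pace with each other inside each path? The synchronicity at the transition state of the substituted carbon at oxygen path, 0.81, is smaller than that at the transition state of the substituted carbon at nitrogen path, 0.97. And where along the path does each saddle point stand? The transition state is central in both paths.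

A barrier leaves open how the two sides of the reaction stand against each other, so the products need asking about too. The reaction energy in electronic energy between the separate, relaxed molecules of the two sides at ωB97M-V/def2-TZVP//B3LYP-D3(BJ)/def2-SVP in the gas phase on the substituted carbon at oxygen path, -10.1 kcal/mol, and that on the substituted carbon at nitrogen path, -10.8 kcal/mol, are about the same.

One check remains: the barriers from the method that supplied the geometries. The barrier in electronic energy above the separated molecules at B3LYP-D3(BJ)/def2-SVP in the gas phase on the substituted carbon at oxygen path, 20.1 kcal/mol, and that on the substituted carbon at nitrogen path, 20.1 kcal/mol, are about the same.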